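Two bonds have to be made in `C/[N+:2]([O-:3])=[CH:7]/C#N.CN(c1ccccc1)[C:6]#[N:9]>>CN(c1ccccc1)[C:6]1=[N:9][C@H:7](C#N)[N:2](C)[O:3]1`: C7-N9 and O3-C6. No bond is drawn as breaking. C7-N2 drops to a single bond, and N9-C6, triple on the left, stands as a double bond on the right. Reading the left side: N2 carries the formal positive charge, a methyl group and O3, which has the formal negative charge; C7 carries a hydrogen and a cyano group, and that cyano group appears unchanged on the right. In the second molecule C6 is the cyano carbon, attached to an amine nitrogen that bears a methyl and a phenyl group, and N9 is the cyano nitrogen. On the right, five atoms make up a five-membered ring, in the order O3, N2, C7, N9, C6.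

The step drawn here, read from left to right, is a 1,3-dipolar cycloaddition of a nitrone to a cyano group.

Note to self on the geometries: the saddle point and the minima on both sides were optimised at B3LYP-D3(BJ)/def2-SVP, and at the saddle point the reacting atoms form a ring of five atoms. The other two levels are single points on those geometries. Open questions: what does each of those levels do to the barrier of this one saddle point, how high is the barrier at each, and what becomes of the reaction energy?

The level is B3LYP-D3(BJ)/def2-SVP in the gas phase, the energies are given in electronic energy and a barrier is counted from the separated molecules, unless something else is named.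

Shifts come first. Start with the level that shares its basis set with the geometry's own level: set against B3LYP-D3(BJ)/def2-SVP, B3LYP/def2-SVP//B3LYP-D3(BJ)/def2-SVP raises the barrier, counted from the separated molecules, by 6.8 kcal/mol; both barriers are in electronic energy in the gas phase. Next is the level with a different functional and a different basis set: set against B3LYP-D3(BJ)/def2-SVP, ωB97X-D/6-311+G(d,p)//B3LYP-D3(BJ)/def2-SVP raises the barrier, counted from the separated molecules, by 6.3 kcal/mol; both barriers are in electronic energy in the gas phase.

Now the barriers themselves, with the levels in the same order and the geometry's own level at the head. With the saddle point and the minima on both sides kept as optimised at B3LYP-D3(BJ)/def2-SVP, the barrier in electronic energy above the separated molecules in the gas phase comes to 10.9 kcal/mol at B3LYP-D3(BJ)/def2-SVP, 17.7 kcal/mol at B3LYP/def2-SVP and 17.2 kcal/mol at ωB97X-D/6-311+G(d,p).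

On to the two ends of the step. The calculation gives a reaction energy that comes to -28.2 kcal/mol in electronic energy between the separate, relaxed molecules of the two sides at B3LYP-D3(BJ)/def2-SVP in the gas phase. Next comes a reaction energy that comes to -22.0 kcal/mol in electronic energy between the separate, relaxed molecules of the two sides at B3LYP/def2-SVP//B3LYP-D3(BJ)/def2-SVP in the gas phase. The third entry in my notes is a reaction energy that comes to -28.9 kcal/mol in electronic energy between the separate, relaxed molecules of the two sides at ωB97X-D/6-311+G(d,p)//B3LYP-D3(BJ)/def2-SVP in the gas phase.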